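`CC(C)/[CH:6]=[S+:9]/[O-:4].CCOC(=O)C[C:1]#[CH:3]>>CCOC(=O)C[C:1]1=[CH:3][O:4][S:9][C@H:6]1C(C)C`

`CC(C)/[CH:6]=[S+:9]/[O-:4].COC(=O)CC[C:1]#[CH:3]>>COC(=O)CC[C:1]1=[CH:3][O:4][S:9][C@@H:6]1C(C)C`

The two reactions drawn here belong to one class: read from left to right, each is a 1,3-dipolar cycloaddition of a sulfine (a thiocarbonyl oxide) to an alkyne.

One group is swapped between the two structures: the methylene carbon on C1 of the alkyne carries an ethoxycarbonyl group in the ethoxycarbonyl member and a (methoxycarbonyl)methyl group in the (methoxycarbonyl)methyl member. The swapped group therefore stands one carbon away from C1, off the reacting atoms and off their direct neighbours. The rest of the drawing is shared. The sulfine is the same molecule in both reactions: C6 bears a hydrogen and an isopropyl group and is double-bonded to S9, which has the positive formal charge, while O4 on S9 has the negative one. Each alkyne is terminal, with the hydrogen on C3 and the ester chain on C1. Two bonds form in both reactions, C6-C1 and O4-C3, and no bond is drawn as breaking. C6-S9 drops to a single bond. C1-C3 is drawn triple in the alkyne and double in the product. Each product is a neutral five-membered ring of C1, C3, O4, S9 and C6, with the isopropyl group on C6 and the ester chain on C1.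

No structure is optimised anew for the other kind of energy: geometries and harmonic frequencies are those of B3LYP-D3(BJ)/def2-SVP; every barrier below is computed at B3LYP-D3(BJ)/def2-SVP in the gas phase; gaps of 1.0 kcal/mol or less are left uncalled; the zero of both barriers is the separated molecules; the zero-point-corrected energy is the electronic energy plus the zero-point energy of the harmonic vibrations.

For the ethoxycarbonyl member the barrier in electronic energy is 9.6 kcal/mol, for the (methoxycarbonyl)methyl member it is 12.2 kcal/mol: the ethoxycarbonyl member has the lower one, by 2.6 kcal/mol.

In the zero-point-corrected energy the calculation gives 11.0 kcal/mol for the ethoxycarbonyl member and 13.6 kcal/mol for the (methoxycarbonyl)methyl member; between the two lies a gap of 2.6 kcal/mol, the ethoxycarbonyl member being the lower.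

The change from electronic energy to the zero-point-corrected energy moves the ethoxycarbonyl member's barrier by +1.4 kcal/mol and the (methoxycarbonyl)methyl member's by +1.4 kcal/mol: taken as the (methoxycarbonyl)methyl member's barrier less the ethoxycarbonyl member's, the gap is +2.6 kcal/mol before the change and after, no move to the tenth.

Taking the counted pairs of the class together, 562 pairs of 457 reactions, a gap moves by 0.1 kcal/mol in the median where a barrier moves by 1.0 kcal/mol (sizes alone), and by 0.3 kcal/mol or less in eight pairs of ten; the order that is called in electronic energy, in 276 pairs, stands in the zero-point-corrected energy in 256, is turned round in none and is too close to call in 20; this pair is among those counted.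

As for a further pair of this class, the gap in electronic energy stands for the gap in the zero-point-corrected energy, give or take 0.3 kcal/mol in eight cases of ten; the barriers themselves move at least twice as far: 1.0 kcal/mol in the median against 0.1 kcal/mol; none of these numbers says how accurate the harmonic treatment is.

With 0.0 kcal/mol, the move of this pair's gap lies within the 0.3 kcal/mol that eight of ten keep; the order of the two holds, with the ethoxycarbonyl member the lower in electronic energy as in the zero-point-corrected energy.

How often such an estimate holds was counted on some computed cases of the class; for further cases it may hold less often.

The def2-SVP basis is too small for the bonds of oxidised sulfur. Outside that comparison, on the same geometries, the more reliable ωB97M-V/def2-TZVP gives electronic barriers of 20.6 kcal/mol for the ethoxycarbonyl member and 23.0 kcal/mol for the (methoxycarbonyl)methyl member.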